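Which groups sit on or next to the reacting atoms? In `N#Cc1cccc([C:1]#[N+:3][O-:9])c1.COC(=O)[C:7]#[C:4]C(F)(F)F>>COC(=O)[c:7]1[c:1](-c2cccc(C#N)c2)[n:3][o:9][c:4]1C(F)(F)F`, the left-hand molecule holds a chain of three reacting atoms, C1, N3 and O9, and C1 carries a benzene ring with a cyano group in the meta position. The right-hand molecule holds two alkyne carbons, and each carries one group: C7 bears the methyl ester group, joined through its carbonyl carbon, and C4 bears the trifluoromethyl group. As drawn, from left to right, this step is a 1,3-dipolar cycloaddition of a nitrile oxide to an alkyne.

How are the reacting atoms bonded as drawn? C1 is triply bonded to N3, and N3 is singly bonded to O9. N3 bears a formal positive charge and O9 a formal negative charge. C7 and C4 are joined by a triple bond. None of C1, C7 and C4 bears a hydrogen.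

Which bonds change? Two bonds form: C1-C7 joins the aryl-bearing carbon to the ester-bearing carbon, and O9-C4 joins the oxygen to the carbon with the trifluoromethyl group. C1-N3 and C7-C4, both triple bonds as drawn, stand in the product as bonds of the new ring. N3 and O9 carry no formal charge there.

What do the reacting atoms make at the saddle point? There C1, N3, O9, C4 and C7 form a ring of five atoms.

What is new in the product? It holds a five-membered isoxazole ring, closed by the two new bonds. In this ring C1 bears the benzene ring, C7 the ester group and C4 the trifluoromethyl group, while O9 now links N3 to C4.

Barriers from the separated molecules, in electronic energy, in the gas phase, on geometries optimised at B3LYP-D3(BJ)/def2-SVP. Between B3LYP-D3(BJ)/def2-SVP and ωB97M-V/def2-TZVP this step's barrier moves by +3.1 kcal/mol: from 4.3 kcal/mol to 7.4 kcal/mol. Among the 107 steps of its class computed alike the median move is +4.4 kcal/mol; between +3.4 kcal/mol and +6.1 kcal/mol lie eight of ten: this step lies under the lower end of that span. What to allow for on a next step of this class computed alike: 1.7 kcal/mol around the barrier at B3LYP-D3(BJ)/def2-SVP with the class's median added, as in eight of ten or more of these steps. For this step too the sum came within the allowance: 8.7 kcal/mol, 1.3 kcal/mol from its barrier at ωB97M-V/def2-TZVP.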